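Groups at the reacting atoms, read off `CC(C)=[C:8]([C-:1]=[NH2+:6])[CH3:5]>>CC(C)=[C:8]=[C:1]([NH2:6])[CH3:5]`: C8 carries the methyl group C5, and C1 carries the nitrogen N6 with its two hydrogens. In this step a carbon-carbon bond forms, a carbon-carbon bond breaks, a carbon-carbon single bond becomes a double bond and a carbon-nitrogen double bond becomes a single bond; the steps of its class, steps that start from one molecule, taken from a public data set and computed anew, all share this pattern of bonds between the same elements. The class takes in which changing bonds share an atom and leaves out all else in a structure; in size the members go up to 10 non-hydrogen atoms. The reactant is an open-chain, overall neutral molecule with two formal charges: minus on C1, plus on N6, and a double bond joins these two atoms. C1 has two heavy neighbours, N6 and C8, and bears no hydrogen. C8 is an alkene carbon; its double bond runs to a carbon bearing two methyl groups, and a single bond links it to C1. The methyl group C5 shifts from C8 to the neighbouring carbon C1: C1-C5 forms and C5-C8 breaks. C1-C8 rises to a double bond, and C1-N6 drops to a single bond. At the saddle point C1, C5 and C8 make up a three-membered ring, and N6 lies outside it. The product is an allene with C8 as its central carbon, double-bonded on both sides; C1, now an end of the allene, bears the methyl group C5 and an amino group, and both formal charges are gone. On geometries from B3LYP-D3(BJ)/def2-SVP throughout: electronic energies in the gas phase, with barriers from the minimum at the reactant end of the path. +2.2 kcal/mol: by so much this step's barrier moves from M06-2X/def2-TZVP, 46.8 kcal/mol, to ωB97M-V/def2-TZVP, 49.0 kcal/mol. The class's own record, 137 steps computed alike: a median move of +2.1 kcal/mol, eight of ten from +1.2 kcal/mol to +2.8 kcal/mol: this step lies inside that span. The barrier at ωB97M-V/def2-TZVP of a next step computed alike is estimated by its barrier at M06-2X/def2-TZVP with the class's median added, give or take 0.9 kcal/mol: of the steps counted, eight of ten or more bear that out. Left as it stands, this step's 46.8 kcal/mol at M06-2X/def2-TZVP lies 2.2 kcal/mol from its barrier at ωB97M-V/def2-TZVP; with the median added the sum reads 48.9 kcal/mol and misses by 0.1 kcal/mol: within the allowance. The 137 steps counted include this step.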